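From `[N-:3]=[N+:4]=[O:8].O=C(Oc1ccccc1)[CH:2]=[CH2:9]>>O=C(Oc1ccccc1)[C@H:2]1[N:3]=[N:4][O:8][CH2:9]1`, the bonds that must form are O8-C9 and N3-C2. As drawn, from left to right, this step is a 1,3-dipolar cycloaddition of nitrous oxide to an alkene. Nitrous oxide is a chain of three atoms, N3, N4 and O8, with N4 in the middle. It is drawn with two double bonds, a formal minus charge on N3 and a formal plus charge on N4, and O8 is the end that carries no formal charge. The alkene is the phenyl ester of acrylic acid, with its double bond between C2 and C9. C9 is a bare methylene end with two hydrogens. C2 carries one hydrogen and the ester group, whose single-bonded oxygen bears the phenyl ring. Note the pairing: the charged end N3 meets the carbon with the ester group, and the uncharged end O8 meets the methylene end. O8-N4 drops to a single bond, and C9-C2 drops to a single bond. The product has a new five-membered ring of C2, N3, N4, O8 and C9, and the formal charges of N3 and N4 are gone. C2 is now a stereocentre. The geometries come from B3LYP-D3(BJ)/def2-SVP; the barriers, electronic energies in the gas phase, count from the separated molecules. At B3LYP-D3(BJ)/def2-SVP this step's barrier is 23.3 kcal/mol, at B3LYP-D3(BJ)/def2-TZVP 25.6 kcal/mol: a move by +2.3 kcal/mol. The 79 steps of its class computed alike show +3.5 kcal/mol in the median for that change, eight of ten between +3.0 kcal/mol and +4.1 kcal/mol: this step lies under the lower end of that span. The barrier at B3LYP-D3(BJ)/def2-TZVP of a next step computed alike is estimated by its barrier at B3LYP-D3(BJ)/def2-SVP with the class's median added, give or take 0.6 kcal/mol: it held in eight of ten or more of these steps. For this step the sum of 23.3 kcal/mol and the median is 26.8 kcal/mol; the barrier at B3LYP-D3(BJ)/def2-TZVP is 25.6 kcal/mol, 1.2 kcal/mol away, outside the allowance; without the median the distance is 2.3 kcal/mol. This step is one of the 79 steps counted.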